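`C[SiH:9](C)[CH2:2]/[CH:8]=[CH:4]/c1cccc([N+](=O)[O-])c1>>C[SiH:9](C)[C@H:4](c1cccc([N+](=O)[O-])c1)[CH:8]=[CH2:2]`
`CC(C)C/[CH:4]=[CH:8]/[CH2:2][SiH:9](C)C>>CC(C)C[C@H:4]([CH:8]=[CH2:2])[SiH:9](C)C`
As drawn, from left to right, either reaction is a 1,3-silyl shift of an allylsilane.

Same in both: a dimethylsilyl group, with Si9 carrying one hydrogen and two methyl groups, is bonded to C2, the methylene end of a three-carbon allyl unit C2, C8, C4. The double bond of each reactant is C8-C4, drawn trans. C8, the middle carbon, carries one hydrogen at both ends of the reaction.

The bond changes are also shared. Si9-C4 forms and Si9-C2 breaks. C2-C8 rises to a double bond and C8-C4 drops to a single bond. The hydrogen and the two methyl groups on Si9 stay in place.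

What differs is the one group on C4. C4 is the carbon that takes up the new bond to Si9, which puts the group directly on a reacting atom. In the 3-nitrophenyl member that group is a benzene ring, bonded to C4 through one ring carbon, with a nitro group meta to that carbon. In the isobutyl member it is a saturated chain: a methylene on C4, then a carbon with one hydrogen and two methyl groups.

Each product is again an allylsilane. Its C4 carries Si9, one hydrogen, C8 and the varied group, four different substituents, and is drawn as a single stereocentre. C8 and C2 make up a terminal vinyl group, with C2 as its methylene end.

The zero of both barriers is the reactant at its lowest located minimum; each structure is optimised at B3LYP-D3(BJ)/def2-SVP, and the harmonic frequencies are computed on it at the same level; gaps of 1.0 kcal/mol or less are left uncalled; every barrier below is computed at B3LYP-D3(BJ)/def2-SVP in the gas phase; to get the zero-point-corrected energy, the harmonic vibrations' zero-point energy is added to the electronic energy.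

The 3-nitrophenyl member's barrier stands at 46.9 kcal/mol and the isobutyl member's at 51.3 kcal/mol in electronic energy; the 3-nitrophenyl member's is the lower by 4.4 kcal/mol.

In the zero-point-corrected energy the calculation gives 45.9 kcal/mol for the 3-nitrophenyl member and 50.2 kcal/mol for the isobutyl member: the 3-nitrophenyl member has the lower barrier, by 4.3 kcal/mol.

The change from electronic energy to the zero-point-corrected energy moves the 3-nitrophenyl member's barrier by -1.0 kcal/mol and the isobutyl member's by -1.1 kcal/mol; with its sign, as the isobutyl member's barrier less the 3-nitrophenyl member's, the gap reads +4.4 kcal/mol and then +4.3 kcal/mol: a move of 0.1 kcal/mol.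

With 245 pairs of 186 reactions of this class counted, the median size of a barrier's move is 1.0 kcal/mol, that of a gap's move 0.1 kcal/mol; 0.2 kcal/mol or less is the move of eight gaps in ten; the order that is called in electronic energy, in 158 pairs, stands in the zero-point-corrected energy in 152, is turned round in none and is too close to call in 6; this pair is among those counted.

As for a further pair of this class, the gap in the zero-point-corrected energy is usually found within 0.2 kcal/mol of the gap in electronic energy; a single barrier is another matter: its median move, 1.0 kcal/mol, is at least twice the gap's, 0.1 kcal/mol; these numbers leave aside how near the harmonic treatment comes to the truth.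

For this pair the gap's move is 0.1 kcal/mol: within the 0.2 kcal/mol that covers eight cases of ten; the pair's order holds: the 3-nitrophenyl member has the lower barrier in electronic energy and in the zero-point-corrected energy.

How often such an estimate holds was counted on some computed cases of the class; for further cases it may hold less often.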